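`COC(=O)[C:7]1=[C:1](c2ccccn2)[N:8](C)[C:10](=[O:9])[C:6]1=[O:5]`

The bonds to account for are N8-C10 and C10-C6, both broken, with no pair of atoms newly joined, in `COC(=O)[C:7]1=[C:1](c2ccccn2)[N:8](C)[C:10](=[O:9])[C:6]1=[O:5]>>COC(=O)[C:7](/[C:1](c1ccccn1)=[N:8]/C)=[C:6]=[O:5].[C-:10]#[O+:9]`. The step drawn here, read from left to right, is a loss of carbon monoxide from a pyrrole-2,3-dione to an imidoylketene.

On the left stands one molecule, `COC(=O)[C:7]1=[C:1](c2ccccn2)[N:8](C)[C:10](=[O:9])[C:6]1=[O:5]`, built on a five-membered ring of one nitrogen and four carbons. The ring runs from N8 to C1, on to C7, C6 and C10, and back to N8. C10 carries O9 as a carbonyl oxygen and is bonded to N8, an amide-type link. C6 carries O5 as a ketone-type carbonyl oxygen. C1 and C7 share the ring's carbon-carbon double bond. N8 bears a methyl group, C7 bears a methyl ester group, and C1 bears a pyridine ring, attached through the carbon beside the pyridine nitrogen.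

On the right stand two molecules: the open-chain `C/[N:8]=[C:1](/[C:7](=[C:6]=[O:5])C(=O)OC)c1ccccn1` and carbon monoxide, `[C-:10]#[O+:9]`, made of C10 and O9. In the open chain, N8-C1 rises to a double bond and C7-C1 drops to a single bond. C6-C7 rises to a double bond. C6 now has two neighbours, C7 and O5, with a double bond to each, and this is the ketene carbon. N8 also has two neighbours, C1 and its methyl carbon. C10-O9 rises to a triple bond, drawn with a negative formal charge on C10 and a positive one on O9.

The geometries come from B3LYP-D3(BJ)/def2-SVP and stay the same at both levels; the energies are electronic, in the gas phase; a reaction energy is the difference between the separate, relaxed molecules of the two sides. This step's reaction energy reads 37.6 kcal/mol at B3LYP/def2-SVP and 41.6 kcal/mol at B3LYP-D3(BJ)/def2-SVP, a shift of +4.0 kcal/mol. Within the class, over 226 counted steps, the median shift is +3.9 kcal/mol, with eight of ten between +3.4 kcal/mol and +4.2 kcal/mol; this step is among those counted and lies inside that span. On a further step of the class, add 3.9 kcal/mol to its reaction energy at B3LYP/def2-SVP to estimate the one at B3LYP-D3(BJ)/def2-SVP, give or take 0.5 kcal/mol, as far as that span reaches from the median; the margin is on the shift between the two levels alone, not on how accurate either level is. This step by the rule: 37.6 kcal/mol plus 3.9 kcal/mol comes to 41.5 kcal/mol; the value computed at B3LYP-D3(BJ)/def2-SVP is 41.6 kcal/mol; the difference, 0.1 kcal/mol, is inside the margin. With the geometries unchanged, a better level, ωB97M-V/def2-TZVP, gives this step a reaction energy of +30.1 kcal/mol.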